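Notes for later. At the reactant end of the path stand two separate partners, and the whole step, labels on the reacting atoms, is `C=C/[CH:3]=[N+:7](\C)[CH2-:4].OC[C:8]#[CH:6]>>C=C[C@@H:3]1[N:7](C)[CH2:4][CH:6]=[C:8]1CO`.

The step drawn here, read from left to right, is a 1,3-dipolar cycloaddition of an azomethine ylide to an alkyne.

The one partner is `C=C/[CH:3]=[N+:7](\C)[CH2-:4]`. C3 carries the vinyl group and a hydrogen, and it is drawn with a double bond to N7. N7 carries a methyl group and the formal positive charge. C4 is a methylene end with the formal negative charge, joined to N7 by a single bond. The other partner is `OC[C:8]#[CH:6]`. C8 and C6 share the triple bond; C8 carries the hydroxymethyl group, and C6 carries the terminal hydrogen.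

Now the other side of the arrow, `C=C[C@@H:3]1[N:7](C)[CH2:4][CH:6]=[C:8]1CO`. Two bonds form: C3-C8 and C4-C6. The ring of this molecule holds five atoms, running C3, N7, C4, C6, C8 and back to C3. C3-N7 drops to a single bond. C8-C6 is drawn as a double bond on this side. C3 is a stereocentre here and keeps its vinyl group, N7 keeps its methyl group, and C8 keeps its hydroxymethyl group. The product is drawn neutral.

Time to put energies and bond orders on this. Here the level is B3LYP-D3(BJ)/def2-SVP in the gas phase, energies are told in electronic energy and a barrier is measured from the complex of the two partners, save where something else is named. Also, bond orders are Wiberg bond orders in the IAO basis.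

The atoms to watch are C3 facing C8 and C4 facing C6: 2% into the stretch of the path in which the bonds change, the electronic energy at B3LYP-D3(BJ)/def2-SVP in the gas phase stands at 1.5 kcal/mol above the complex of the two partners; C3-C8 is 2.80 Å long (bond order 0.07), C4-C6 is 2.68 Å long (0.10).

Where does the transition state lie? The transition state is reached at 21% of the stretch of the path in which the bonds change.

How high is that point? The climb comes out as a 3.0 kcal/mol barrier in electronic energy above the complex of the two partners at B3LYP-D3(BJ)/def2-SVP in the gas phase. Beside it stands a 3.9 kcal/mol barrier in electronic energy above the complex of the two partners at ωB97M-V/def2-TZVP//B3LYP-D3(BJ)/def2-SVP in the gas phase.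

How much of the change in bond order is done at the transition state? The two forming bonds have made 18% of their change in bond order at the transition state, on average: by that measure (under 40% early, over 60% late) it is early; where it lies on the way, in per cent of the stretch, is another measure.

In the calculation, the path has a single stage.

Back to C3-C8 and C4-C6, now on the far side of the saddle point: 76% into the stretch of the path in which the bonds change, the electronic energy at B3LYP-D3(BJ)/def2-SVP in the gas phase stands at 35.4 kcal/mol below the complex of the two partners; C3-C8 is 1.98 Å long (bond order 0.72), C4-C6 is 1.59 Å long (0.95).

At 76% of that stretch the path is not yet at its end: the energy there lies 36.5 kcal/mol above the minimum at the product end of the path.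

For the step as a whole, the calculation gives a reaction energy of -71.9 kcal/mol in electronic energy between the minima at the two ends of the path at B3LYP-D3(BJ)/def2-SVP in the gas phase.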